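In `Clc1ccccc1[C:7]([CH:9]=[C:10]=[O:8])=[O:5]`, the ketone carbon C7 carries the keto oxygen O5 and a chlorinated benzene ring, with the chlorine on the ring carbon beside the one bonded to C7. C7 is also bonded to C9, a carbon with one hydrogen, and C9 is double-bonded to the ketene carbon C10, which ends in O8. In `[CH:2]#[CH:4]`, the reacting carbons C2 and C4 each bear one hydrogen. The whole change is `Clc1ccccc1[C:7]([CH:9]=[C:10]=[O:8])=[O:5].[CH:2]#[CH:4]>>Clc1ccccc1-[c:7]1[cH:9][c:10](=[O:8])[cH:4][cH:2][o:5]1`. As drawn, from left to right, this step is a [4+2] cycloaddition of an alpha-oxoketene with an alkyne to a 4H-pyran-4-one. Two bonds form: O5-C2 closes at the keto oxygen, and C10-C4 closes at the ketene carbon. O5-C7 drops to a single bond, and C7-C9 rises to a double bond. C9-C10 drops to a single bond. C2-C4, a triple bond in the alkyne, is a double bond in the product. The product ring has six atoms, O5 and five carbons, and C10, bearing O8, stands across the ring from O5. A solvent model enters by single points alone, on the geometries optimised in the gas phase; a barrier is counted from the separated molecules; all barriers rest on electronic energies from B3LYP-D3(BJ)/def2-SVP. This step's barrier is 14.8 kcal/mol in the gas phase and 17.4 kcal/mol in a conductor-like polarizable continuum model of acetonitrile; the shift with the change of medium is +2.6 kcal/mol. Across the 277 steps counted in this class, the same change of medium shifts the barrier by +2.6 kcal/mol in the median, and by +1.4 kcal/mol to +3.3 kcal/mol in eight of ten; this step, itself counted, lies within that span. As for a further step of this class, the barrier in the conductor-like model of acetonitrile is estimated as the one in the gas phase plus 2.6 kcal/mol; the margin on that is 1.2 kcal/mol, the farthest that the span runs from its median; the margin is on the shift alone, not on how true the continuum model is. Put to this step, the rule gives 14.8 kcal/mol plus 2.6 kcal/mol, or 17.4 kcal/mol: to the tenth the barrier computed in the conductor-like model of acetonitrile; the barrier in the gas phase, left as it is, lies 2.6 kcal/mol from the value computed in the conductor-like model of acetonitrile. This step's gas-phase barrier is better taken from ωB97M-V/def2-TZVP, which on the same geometries gives 22.5 kcal/mol.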